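The case under discussion is drawn as `CO[B:5](OC)[CH2:4][C:2](c1ccc([N+](=O)[O-])cc1)=[O:8]>>CO[B:5](OC)[O:8][C:2](c1ccc([N+](=O)[O-])cc1)=[CH2:4]`. The groups on and next to the reacting atoms can be read directly from these structures. B5 carries two methoxy groups, and its third bond goes to C4. C4 is a methylene carbon that joins B5 to C2 and bears two hydrogen atoms. C2 is the carbonyl carbon: it is doubly bonded to O8 and carries a phenyl group with a nitro group at the para position. As drawn, from left to right, this step is a 1,3-shift of boron from carbon to oxygen in an alpha-boryl ketone.

The four reacting atoms form a chain in the reactant, bonded in the order B5, C4, C2, O8, with boron at one end and oxygen at the other. O8 has C2 as its single neighbour, and no bond joins it to B5. The molecule is neutral overall; its formal charges are those of the nitro group, positive on nitrogen and negative on one oxygen, and they are the same on both sides of the reaction.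

Four bonds change among these atoms. B5-O8 forms, between two atoms that are unbonded in the reactant. B5-C4 breaks. C4-C2 rises to a double bond, and C2-O8 drops to a single bond. The two methoxy groups, the phenyl group and the nitro group keep all their bonds, and C4 holds its two hydrogen atoms, so no hydrogen changes its position in the connectivity.

The product is an isomer of the reactant. New in it are the oxygen link from C2 to boron and the terminal carbon-carbon double bond: B5 now bears three oxygen atoms and no carbon, O8 bridges B5 and C2, and C4 is a terminal methylene carbon.

In this class one molecule passes through the saddle point; level, geometries and harmonic frequencies: B3LYP-D3(BJ)/def2-SVP, gas phase; both barriers count from the reactant at its lowest located minimum. Added here is the change in zero-point energy, the energy that a molecule's vibrations keep even at absolute zero. In electronic energy 30.0 kcal/mol, with zero-point energy 27.9 kcal/mol: this reaction's correction comes to -2.1 kcal/mol. Four in five of 59 counted reactions of the class show a correction from -2.0 kcal/mol to -0.1 kcal/mol, median -0.8 kcal/mol. What to try on a further reaction of the class: take off 0.8 kcal/mol, allow a margin of 1.2 kcal/mol; at least four cases in five stayed inside that. 30.0 kcal/mol less 0.8 kcal/mol leaves 29.2 kcal/mol; computed: 27.9 kcal/mol; the gap, 1.3 kcal/mol, lies outside the margin.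

How often such an estimate holds was counted on some computed cases of the class; for further cases it may hold less often.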